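Student: For this step, `COc1ccc(NC(=O)/C=C(C)\C=C\[C@@]2([OH:5])C(C)=CC(=O)CC2(C)C)cc1.CN(C)c1cc[n+:8]([C:9](C)=O)cc1.CC(=O)[O-:3]>>COc1ccc(NC(=O)/C=C(C)\C=C\[C@@]2([O:5][C:9](C)=O)C(C)=CC(=O)CC2(C)C)cc1.CC(=O)[OH:3].CN(C)c1cc[n:8]cc1`, how large is the barrier, and how long are the changing bonds at the acetyl carbon at the transition state?

Tutor: The forecaster pictured the tertiary hydroxyl group attacking the activated carbon C9, and it thought acetate would remove H5. The forecaster was shown the structures, the bonds that change, the method and the questions, but no number. What happens here is an acyl transfer from an acyl pyridinium ion to an alcohol, with a carboxylate taking the proton.

Let us follow its reasoning on the barrier patiently. The forecaster expected a tightly bound ion pair in the gas phase, with acetate lying against the positive pyridinium ring. It reasoned that this Coulomb stabilisation would lower the reactants and that the transition state would have to reorganise the pair in part. The forecaster argued that acetate should take H5 early as a strong base in the gas phase. It expected that to make O5 a good nucleophile and to hold the barrier down. Against this, the forecaster thought that O5 on its quaternary carbon would have a harder approach to C9. It also reasoned that the dimethylamino group would donate into the ring and strengthen C9-N8 somewhat, which should make the pyridinium less reactive. From these factors the forecaster judged the size of the barrier.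

On the geometry, the forecaster thought C9-N8 long and weak in the acetyl dimethylaminopyridinium, and it expected a stretch at the transition state. It reasoned that O5-C9 should be fairly advanced because the partly deprotonated alkoxide would be a strong nucleophile. It thought that the surroundings of O5 would keep that bond from being shorter.

Now we can turn to the calculation. The source of both energies and geometries is a neural network potential named OrbMol v2. The potential approximates ωB97M-V/def2-TZVPD. A small network taught on like steps at the potential's target DFT level adjusted the electronic energies and left the geometries unchanged. Barriers are counted from the reactant-side minimum, as gas-phase electronic energy; at the reactant end the molecules form one complex.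

Your first question was the height. The calculation arrives at a barrier of 13.7 kcal/mol. The blind forecast of 13.0 kcal/mol for the barrier turned out 0.7 kcal/mol too low. For the step as drawn, next comes an energy change of -0.9 kcal/mol from start to end of the path, where the products remain together as one complex. One conformer and arrangement of the partners was followed, and a lower one is not ruled out.

Now for the structures. GFN2-xTB provided the bond orders, of Wiberg's kind.

Take the proton. O5-H5 breaks and H5-O3 forms. The reactant has O5-H5 measuring 1.00 Å at the reactant end. The saddle point has an O5-H5 separation of 1.49 Å at the saddle and O5-H5 with a bond order of 0.15. On the acetate side, the same structure shows H5-O3 measuring 1.05 Å at the transition state and H5-O3 with a bond order of 0.66. The product has an H5-O3 separation of 0.98 Å at the end of the path.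

Now your second question, the acetyl carbon C9. C9-N8 breaks. The reactant has C9-N8 of length 1.47 Å at the path's reactant end. The computed saddle point has C9-N8 with a bond order of 0.77 in the transition state beside a C9-N8 separation of 1.56 Å at the saddle point. The guess of 1.85 Å for C9-N8 proved 0.29 Å too long.

The new bond at C9 is O5-C9. The product has O5-C9 measuring 1.37 Å at the product end. At the transition state stand O5-C9 with a bond order of 0.47 at the transition state and O5-C9 measuring 1.81 Å at the transition state. The forecast of 1.70 Å for O5-C9 came out 0.11 Å too short. Zero-point energy is left out of the electronic energies, and a hydrogen moves in this step. Not drawn is a hydrogen bond at all three points, from a hydrogen on nitrogen that stays on its atom to an oxygen (two bonds from O3). The path ends with the pyridine off the carbon, and a shallow adduct in between cannot be ruled out at the reference level.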